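How high is the barrier for this nickel step? Start with the drawing: `[Ni:3]([CH2:1][CH2:5]c1c(NN2C(=O)C[C@H](C2=O)C2CCCCC2)cccc1)([Br:4])<-[P:6](C(C)C)(C(C)C)C(C)C>>[NiH:3]<-1(<-[CH:5](c2c(cccc2)NN2C(=O)C[C@H](C2=O)C2CCCCC2)=[CH2:1]1)([Br:4])<-[P:6](C(C)C)(C(C)C)C(C)C`. The step is the loss of a beta hydrogen from a nickel alkyl to the metal. Ni3 carries C1, and C1 is bonded to C5, which bears H5 and a benzene ring. On that ring, at the neighbouring position, a nitrogen is bonded to a second nitrogen, and this second nitrogen belongs to a five-membered imide ring with a cyclohexyl group on it. OrbMol v2 (a neural network potential) provided both geometries and energies. At the start Ni3 bears triisopropylphosphine and bromide. This is one step of the cycle, from a complex treated as already formed. At the start H5 and C5 are held by Ni3 in an agostic contact, which the drawing does not show. As the drawing has it, Ni3-H5 forms, and C5-H5 breaks; C5 joins Ni3 as part of the bound alkene.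

The forecaster was given the drawing, the kind of step, the method and a note on the starting form, but no number. The forecaster read the start as an alkyl whose H5 already leaned on Ni3, with the costly approach of that hydrogen to the metal largely paid for. What remained, it reasoned, was a short slide of H5 from C5 onto Ni3 while C1 and C5 tightened into a side-on double bond, and the new metal-hydrogen bond repaid the lost contact, which pointed to a small barrier. It placed the incoming H5 across from the weak bromide and away from the strong phosphine, an arrangement that asked for little reorganisation. The forecaster judged that the aryl ring on C5 helped the forming double bond and eased the saddle a little, though it reasoned that the crowding from the neighbouring substituent and the twist of the ring took back part of that gain. It expected a mildly uphill step, reasoning that a carbon-hydrogen and a carbon-metal sigma bond were traded for a metal-hydrogen bond and a weak alkene hold. At the saddle it pictured H5 well advanced toward Ni3, with the bond still a little longer than in a finished hydride.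

Now the calculation, starting with the arrangement around the metal. At the start C1 stands across Ni3 from P6, at the end the former H5 from Br4; rearranged forms were not examined. Next, the atoms around the moving hydrogen. At the start C5-H5 reads 1.23 Å. At the start Ni3-C5 measures 2.13 Å. Ni3-H5 is 1.61 Å at the start, 1.45 Å at the saddle and 1.44 Å at the end. On Ni3-H5 at the saddle point the forecaster named 1.47 Å, which is 0.02 Å too long. No length is given for C5-H5 in the transition state, where the method is less sure. Then the carbon frame and the other ligands. Ni3-C1 is 1.89 Å at the start and 2.01 Å at the transition state. At the start C1-C5 is 1.47 Å, at the transition state 1.39 Å, at the end 1.36 Å. Ni3-P6 reads 2.19 Å at the transition state, against 2.27 Å at the start and 2.15 Å at the end. Ni3-Br4 passes from 2.30 Å through 2.35 Å at the saddle to 2.37 Å.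

Then the energies. OrbMol v2 imitates ωB97M-V/def2-TZVPD; a small network taught at this level on similar steps corrected its electronic energies. All three points were computed with paired spins, as a singlet. Barriers are counted from the starting minimum, as gas-phase electronic energy. The path passes through a saddle point 2.6 kcal/mol above the start. The barrier is that of a single starting conformer. For the barrier the guess came to 6.0 kcal/mol, 3.4 kcal/mol too high. The end lies 1.0 kcal/mol above the start. The guess for the end minus the start, 3.0 kcal/mol, ended up 2.0 kcal/mol too high. In one direction, forward or back, the barrier is near the method's error. Zero-point energy is not part of the electronic energies, while a hydrogen moves in this step.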